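The diene `[CH2:4]=[CH:1][C:5](=[CH2:3])OC` carries a methoxy group on C5, the inner carbon that sits between the methylene end C3 and the vinyl unit of C1 and C4. Its partner `[CH2:7]=[CH:6]C(N)=O` has a primary amide group on C6, while C7 is a plain methylene end. Two bonds form, C4-C7 and C3-C6, so a ring of six carbons closes. C1-C4, C3-C5 and C6-C7 drop to single bonds, and C1-C5 rises to a double bond, which keeps the methoxy group on an alkene carbon in `COC1=CCC[C@H](C(N)=O)C1`.

The forecaster reasoned that the methoxy group would feed electron density toward C3. It reasoned that the amide would act as an acceptor on the alkene. Such a pairing should bring the climb below that of an unsubstituted pair, but the forecaster thought that making two sigma bonds at the cost of two pi bonds would still keep a price on it. For the overall energy the forecaster expected a strong release from that same trade of pi for sigma bonds, and it reasoned that the lost conjugation of amide and diene would take some of it back.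

Before any figure, the convention: the level is ωB97M-V/def2-TZVP//B3LYP-D3(BJ)/def2-SVP in the gas phase and the energies are given in electronic energy, unless something else is named; a barrier is counted from the separated molecules. On that footing the saddle point, an endo ring of six reacting atoms, comes with a 19.4 kcal/mol barrier in electronic energy above the separated molecules at ωB97M-V/def2-TZVP//B3LYP-D3(BJ)/def2-SVP in the gas phase. As for the height of the climb, the blind forecast of 14.0 kcal/mol for the barrier in electronic energy above the separated molecules at ωB97M-V/def2-TZVP//B3LYP-D3(BJ)/def2-SVP in the gas phase lies 5.4 kcal/mol under the calculated value. Across the whole step the computation finds a reaction energy in electronic energy between the separate, relaxed molecules of the two sides at ωB97M-V/def2-TZVP//B3LYP-D3(BJ)/def2-SVP in the gas phase that comes to -47.0 kcal/mol. The blind forecast of -40.0 kcal/mol for the reaction energy in electronic energy between the separate, relaxed molecules of the two sides at ωB97M-V/def2-TZVP//B3LYP-D3(BJ)/def2-SVP in the gas phase lies 7.0 kcal/mol over the calculated value.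

That same saddle point can be quoted in other kinds of energy. Zero-point energy is the vibrational energy that a molecule keeps even in its lowest state. For this correction, going from electronic energy to electronic energy with zero-point energy at B3LYP-D3(BJ)/def2-SVP in the gas phase raises the barrier, counted from the separated molecules, by 1.8 kcal/mol. One kind further on, going from electronic energy to enthalpy at B3LYP-D3(BJ)/def2-SVP in the gas phase moves the barrier, counted from the separated molecules, by 0.9 kcal/mol, which counts as about the same. The next quantity a chemist asks for is a 34.9 kcal/mol barrier in free energy (harmonic, 1 atm) above the separated molecules at ωB97M-V/def2-TZVP//B3LYP-D3(BJ)/def2-SVP in the gas phase. With the soft vibrations handled differently the result is a 35.2 kcal/mol barrier in free energy (low modes after Grimme, 1 atm) above the separated molecules at ωB97M-V/def2-TZVP//B3LYP-D3(BJ)/def2-SVP in the gas phase. Changing the standard state leaves a 33.0 kcal/mol barrier in free energy (harmonic, 1 M) above the separated molecules at ωB97M-V/def2-TZVP//B3LYP-D3(BJ)/def2-SVP in the gas phase.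

What remains is the starting point of the count. The two molecules can meet as a complex ahead of the saddle point, and from there the calculation has a 22.2 kcal/mol barrier in electronic energy above the complex of the two partners at ωB97M-V/def2-TZVP//B3LYP-D3(BJ)/def2-SVP in the gas phase.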